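Start with the groups. In `Cl[C:6]1=[CH:2]C[CH:8]=[CH:3]1` a chlorine sits on C6, an inner carbon of the diene, and its neighbours in the chain are C2 and C3. The diene's ends are C2 and C8, each next to the ring methylene, and neither carries a substituent. In `C/[N:9]=[CH:4]/c1cccc(Cl)c1` a methyl group sits on N9, while C4 carries a hydrogen and a meta-chlorophenyl ring.

The step as drawn: `Cl[C:6]1=[CH:2]C[CH:8]=[CH:3]1.C/[N:9]=[CH:4]/c1cccc(Cl)c1>>C[N:9]1[C@@H:8]2C[C@@H:2]([C:6](Cl)=[CH:3]2)[C@H:4]1c1cccc(Cl)c1`.

The step drawn here, read from left to right, is a hetero-Diels-Alder reaction of a diene with a heterodienophile.

Two bonds form: C2-C4 and C8-N9. C4-N9 drops to a single bond. C2-C6 drops to a single bond, C3-C8 drops to a single bond, and C6-C3 rises to a double bond. The transition state is endo, and its reacting atoms form a ring of six atoms.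

How hard should this be? The forecaster reasoned that a neutral imine would be a poor partner without acid activation. It thought the ring would hold the diene ready in its reactive geometry. The forecaster judged that the chlorine on C6 would add little to reactivity. The forecaster concluded that the barrier should stand above that of a carbon-only addition to an activated alkene.

And the energy of the whole step? The forecaster reasoned that two pi bonds would be traded for two sigma bonds. It expected the new carbon-nitrogen sigma bond to be weaker than the new carbon-carbon one. It also expected the conjugation of the imine with the aryl ring to be lost. The forecaster concluded that the step should release energy, with less released than in a carbon-only case.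

Convention for these notes: unless something else is named, barriers are counted from the separated molecules and given in electronic energy, in the gas phase, at ωB97M-V/def2-TZVP//B3LYP-D3(BJ)/def2-SVP.

The calculation gives a barrier of 24.7 kcal/mol in electronic energy above the separated molecules at ωB97M-V/def2-TZVP//B3LYP-D3(BJ)/def2-SVP in the gas phase. The blind forecast of 27.0 kcal/mol for the barrier in electronic energy above the separated molecules at ωB97M-V/def2-TZVP//B3LYP-D3(BJ)/def2-SVP in the gas phase turned out 2.3 kcal/mol too high.

Now the kinds of energy, one at a time. Zero-point energy is the vibrational energy that a molecule keeps even in its lowest vibrational state. Counting it gives a barrier of 26.4 kcal/mol in electronic energy with zero-point energy above the separated molecules at ωB97M-V/def2-TZVP//B3LYP-D3(BJ)/def2-SVP in the gas phase. Enthalpy comes next, with a barrier of 25.7 kcal/mol in enthalpy above the separated molecules at ωB97M-V/def2-TZVP//B3LYP-D3(BJ)/def2-SVP in the gas phase. The same saddle point then carries a barrier of 40.4 kcal/mol in free energy (harmonic, 1 atm) above the separated molecules at ωB97M-V/def2-TZVP//B3LYP-D3(BJ)/def2-SVP in the gas phase. The barrier, counted from the separated molecules, rises by 15.7 kcal/mol when free energy (harmonic, 1 atm) takes the place of electronic energy at B3LYP-D3(BJ)/def2-SVP in the gas phase. With the low modes handled differently, the saddle point stands at a barrier of 41.3 kcal/mol in free energy (low modes after Grimme, 1 atm) above the separated molecules at ωB97M-V/def2-TZVP//B3LYP-D3(BJ)/def2-SVP in the gas phase. Then the standard state changes, and the harmonic route gives a barrier of 38.6 kcal/mol in free energy (harmonic, 1 M) above the separated molecules at ωB97M-V/def2-TZVP//B3LYP-D3(BJ)/def2-SVP in the gas phase. The low-mode route on that standard state gives a barrier of 39.4 kcal/mol in free energy (low modes after Grimme, 1 M) above the separated molecules at ωB97M-V/def2-TZVP//B3LYP-D3(BJ)/def2-SVP in the gas phase.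

Last, where the step leads. The step ends with a -16.3 kcal/mol reaction energy in electronic energy between the separate, relaxed molecules of the two sides at ωB97M-V/def2-TZVP//B3LYP-D3(BJ)/def2-SVP in the gas phase. The blind forecast of -15.0 kcal/mol for the reaction energy in electronic energy between the separate, relaxed molecules of the two sides at ωB97M-V/def2-TZVP//B3LYP-D3(BJ)/def2-SVP in the gas phase turned out 1.3 kcal/mol too high, which counts as a hit. The path itself shows a -9.3 kcal/mol reaction energy in electronic energy between the minima at the two ends of the path at ωB97M-V/def2-TZVP//B3LYP-D3(BJ)/def2-SVP in the gas phase. The same path also carries a -4.4 kcal/mol reaction energy in electronic energy between the minima at the two ends of the path at B3LYP-D3(BJ)/def2-SVP in the gas phase.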